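`CCC(=O)C[N+:2]([B-:1](F)(F)[CH2:6][CH:9]=[CH2:7])=[CH2:5]>>CCC(=O)C[N:2]([B:1](F)F)[CH2:5][CH2:7][CH:9]=[CH2:6]`

`COCC[N+:2]([B-:1](F)(F)[CH2:6][CH:9]=[CH2:7])=[CH2:5]>>COCC[N:2]([B:1](F)F)[CH2:5][CH2:7][CH:9]=[CH2:6]`

The pair shown is made of two reactions of a single class: each time, from left to right as drawn, a transfer of the allyl group from boron to the imine carbon within the adduct of an allylborane with an imine, over a ring of six, giving an aminoborane.

The propanoyl member and the methoxymethyl member share their reacting core: one molecule stands on each side of the arrow, with the same labelled atoms. On the left-hand side, N2 carries a plus charge and B1 a minus charge. N2 is double-bonded to the methylene carbon C5 and singly bonded to B1. B1 also holds two fluorines and the three-carbon chain C6, C9, C7, with a double bond between C9 and C7. On the right-hand side, both formal charges are gone. C7-C5 is a new bond, and C6-B1 is lost. C7-C9 drops to a single bond, C9-C6 rises to a double bond, and N2-C5 drops to a single bond. The four-carbon chain C5, C7, C9, C6 now hangs on N2, and B1 keeps its two fluorines. One group differs: the propanoyl member has a propanoyl group where the methoxymethyl member has a methoxymethyl group. On both sides of the arrow, that group stands on a methylene carbon bonded to N2, one carbon removed from an atom whose bonds change.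

Lower means further towards the negative; at 1.0 kcal/mol or less apart, two reaction energies are too close to call; both reaction energies are defined alike: the difference between the reactant and the product, each at its lowest located minimum, with the left-hand side subtracted; the structures of reactants and products were optimised once, at B3LYP-D3(BJ)/def2-SVP, and both levels use them; the reaction energies compared are electronic ones, for the gas phase.

At B3LYP-D3(BJ)/def2-SVP the reaction energy of the propanoyl member is -25.5 kcal/mol and that of the methoxymethyl member -24.8 kcal/mol: a difference of 0.7 kcal/mol, too close to call.

At B3LYP-D3(BJ)/def2-TZVP the propanoyl member shows a reaction energy of -25.3 kcal/mol, the methoxymethyl member one of -24.2 kcal/mol: a difference of 1.1 kcal/mol, and the propanoyl member lies lower.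

The difference, the methoxymethyl member's reaction energy less the propanoyl member's, is what a formal exchange would cost or give: the methoxymethyl member's reaction forwards together with the propanoyl member's backwards.

Between B3LYP-D3(BJ)/def2-SVP and B3LYP-D3(BJ)/def2-TZVP the shifts in reaction energy are +0.2 kcal/mol for the propanoyl member, +0.6 kcal/mol for the methoxymethyl member; with its sign, the difference is +0.7 kcal/mol before and +1.1 kcal/mol after the change, 0.4 kcal/mol apart.

For this class the count runs over 182 pairs, which draw on 134 reactions: this change of level shifts a reaction energy by 0.9 kcal/mol and the difference within a pair by 0.4 kcal/mol, median sizes; in eight pairs out of ten the difference changes by at most 0.8 kcal/mol; a lower member can be named at B3LYP-D3(BJ)/def2-SVP in 102 pairs: at B3LYP-D3(BJ)/def2-TZVP the same member is lower in 90, the other in none, and the call is too close in 12; this pair was itself counted for the class.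

If a pair is a new one of this class, the difference at B3LYP-D3(BJ)/def2-SVP serves as the estimate at B3LYP-D3(BJ)/def2-TZVP, to within 0.8 kcal/mol eight times out of ten; in 90 of the 102 ranked pairs the lower member stays the same; for a single reaction energy the median shift is 0.9 kcal/mol: at least twice a difference's 0.4 kcal/mol; what is measured is the change of level, not the error of either level.

This pair's own difference changes by 0.4 kcal/mol between the two settings, within the rule's 0.8 kcal/mol; no ranking can be given at B3LYP-D3(BJ)/def2-SVP; at B3LYP-D3(BJ)/def2-TZVP the propanoyl member is the lower.

How often such an estimate holds was counted on some computed cases of the class; for further cases it may hold less often.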